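Start with the groups on the labelled atoms in `N#CC[C:1]#[N+:2][S-:8].CC(=O)O[CH:3]=[C:9](C)C>>CC(=O)O[C@@H:3]1[S:8][N:2]=[C:1](CC#N)[C:9]1(C)C`. What do you see on the left? A nitrile sulfide, a chain of C1, N2 and S8. C1 carries a cyanomethyl group, a methylene bearing a cyano group, and C1 is triple-bonded to N2. N2 bears the formal plus charge, and S8, at the other end of the chain, bears the formal minus charge.

Now the partner, an enol acetate. Its double bond joins C3 and C9. C3 carries one hydrogen and the oxygen of the acetate group. C9 carries two methyl groups and no hydrogen, so the two carbons of this double bond look quite different as drawn.

Which atoms meet? Read the right-hand side and you have the answer: S8 is bonded to C3, and C1 is bonded to C9. C1-C9 is a new bond, and S8-C3 is a new bond. Two bonds form, so this is a cycloaddition, and the product holds a five-membered ring with sulfur and nitrogen as neighbours.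

What becomes of the bonds already there? C1-N2 drops to a double bond, and C9-C3 drops to a single bond. The formal charges on N2 and S8 are gone in the product. Follow the substituents around the ring: C9 now stands as a ring carbon with both methyl groups, right beside C1, which still holds the cyanomethyl group. C3 lies between S8 and C9, with its hydrogen and its acetate oxygen, and it is drawn as a stereocentre.

How high is the barrier on the way to this ring?

Energies are electronic, at B3LYP-D3(BJ)/def2-SVP; the barrier is counted from the complex of the two partners; each number in a solvent rests on single points at the gas-phase geometries and is set against the gas phase; 0.5 kcal/mol or less counts as about the same. The calculation gives a barrier of 14.1 kcal/mol in the gas phase. The conductor-like model raises the barrier by 1.3 kcal/mol in acetonitrile and raises it by 0.6 kcal/mol in toluene. Keep the drawn step in view: C1 meets C9 at one end of the chain, and S8 meets C3 at the other. SMD raises the barrier by 1.7 kcal/mol in acetonitrile and raises it by 1.1 kcal/mol in toluene. Which of the two continuum models is used, the conductor-like one or SMD, moves the barrier by no more than 0.5 kcal/mol for either solvent. The acetate group and the cyano group hold no bond that changes in this step. Charges are IAO charges. The labelled atoms are C1, N2 and S8 of the chain and C3 and C9 of the double bond; at them C1-C9 and S8-C3 form, C1-N2 drops to a double bond, and C9-C3 drops to a single bond. The labelled atoms bear about as much charge, whatever its sign, at the transition state as at the reactant end of the path. Take 100 steps computed alike whose labelled atoms bear about as much charge, signs aside, at the transition state: acetonitrile in the conductor-like model lowers the barrier in 48 of them, leaves it about the same in 35 and raises it in 17; this step is among the 17 with the higher barrier; in SMD acetonitrile raises this step's barrier.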